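`[BH3-:3][NH3+:4].CC(=O)N(C)C[C:8](C)=[O:7]`

A methyl group and a methylene group sit on the carbonyl carbon C8 of the ketone, and boron B3 and nitrogen N4 of the partner molecule bear three hydrogens each, in the reaction as drawn: `[BH3-:3][NH3+:4].CC(=O)N(C)C[C:8](C)=[O:7]>>[BH2:3][NH2:4].CC(=O)N(C)C[C@H:8](C)[OH:7]`. As drawn, from left to right, this step is a transfer of two hydrogens from an amine borane to a carbonyl group. The amine borane `[BH3-:3][NH3+:4]` has two heavy atoms, B3 joined to N4 by a single bond, and it is drawn with a formal negative charge on B3 and a formal positive charge on N4. Two of its six hydrogens take part, H3 on B3 and H4 on N4; the other four stay where they are. The ketone `C[C:8](=[O:7])CN(C)C(C)=O` is an open chain with no ring. Its methylene group links C8 to an amide nitrogen, which also bears a methyl group and an acetyl group, and the carbonyl group of that acetyl group takes no part in the bond changes. O7 is bound to C8 alone, by a double bond, and carries no hydrogen. C8 bears three substituents and is no stereocentre in the ketone. Two bonds break and two form: B3-H3 and H4-N4 break, while H3-C8 and H4-O7 form. C8-O7 drops to a single bond. New in the alcohol `CC(=O)N(C)C[C@H:8](C)[OH:7]` are the hydrogen on C8 and the hydroxyl group at O7, and C8 is now a stereocentre, drawn in one configuration. The other product, `[BH2:3][NH2:4]`, has two hydrogens on B3 and two on N4 and is drawn with no formal charges. Gas phase, electronic energies, barriers from the complex of the two partners; the geometries come from B3LYP-D3(BJ)/def2-SVP. The two molecules first bind to a complex that lies 16.1 kcal/mol below them at B3LYP-D3(BJ)/def2-SVP; the saddle point lies above that complex and 1.1 kcal/mol below the separated molecules: hence the barriers here count from the complex. Keep basis-set superposition in mind: with a double-zeta basis, partners that sit close use each other's basis functions, so the complex and the saddle point both come out a few kcal/mol too low relative to the separated molecules. Between B3LYP-D3(BJ)/def2-SVP and B3LYP-D3(BJ)/def2-TZVP this step's barrier moves by +1.1 kcal/mol: from 15.0 kcal/mol to 16.1 kcal/mol. Among the 155 steps of its class computed alike the median move is +1.4 kcal/mol; between +0.7 kcal/mol and +1.9 kcal/mol lie eight of ten: this step lies inside that span. What to allow for on a next step of this class computed alike: 0.7 kcal/mol around the barrier at B3LYP-D3(BJ)/def2-SVP with the class's median added, as in eight of ten or more of these steps. This step's own sum, 16.4 kcal/mol, misses its barrier at B3LYP-D3(BJ)/def2-TZVP by 0.3 kcal/mol: within the allowance; taken as it is, the barrier at B3LYP-D3(BJ)/def2-SVP misses that at B3LYP-D3(BJ)/def2-TZVP by 1.1 kcal/mol; this step is one of the 155 steps counted.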